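At the reactant end of the path the chain is still open, and no bond has started to change. The step is drawn as `CCC/[CH:3]=[CH:4]/[C:8](C)=[N+:2]=[N-:6]>>CCC[C@H:3]1[CH:4]=[C:8](C)[N:2]=[N:6]1`.

Read from the left, the chain starts with a propyl group on C3. C3 and C4 share a double bond, and a single bond joins C4 to C8. C8 carries a methyl group and a double bond to N2, and N2 carries a double bond to the terminal atom N6. N2 bears a positive formal charge and N6 a negative one.

The step drawn here, read from left to right, is a 1,5-electrocyclisation of a vinyldiazo compound to a 3H-pyrazole.

On the right, the propyl group still sits on C3, and C3 now holds a bond to N6. The product as drawn has a five-membered ring and no formal charge. Its ring atoms are C3, C4, C8, N2 and N6.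

Throughout, by bond order is meant the Wiberg bond order in the IAO basis, by charge the IAO charge. One bond is drawn as new: C3-N6 forms. C3-C4 drops to a single bond, C4-C8 rises to a double bond and C8-N2 drops to a single bond. N2-N6 is drawn double on both sides.

Energies are given in electronic energy at B3LYP-D3(BJ)/def2-SVP in the gas phase and a barrier is counted from the minimum at the reactant end of the path, unless something else is named. The atoms to watch on the climb are C3 and N6, the two ends of the new bond. How far apart are they at a point on the climb? 25% of the way along the stretch of the path in which the bonds change, the electronic energy at B3LYP-D3(BJ)/def2-SVP in the gas phase lies 21.5 kcal/mol above the minimum at the reactant end of the path; C3-N6 measures 2.39 Å (bond order 0.26).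

Where does the transition state lie? 40% of the stretch of the path in which the bonds change lies before the transition state.

How high is the barrier there? The climb comes out as a 23.3 kcal/mol barrier at B3LYP-D3(BJ)/def2-SVP in the gas phase, in electronic energy, above the minimum at the reactant end of the path. Beside it stands a 23.6 kcal/mol barrier at ωB97M-V/def2-TZVP//B3LYP-D3(BJ)/def2-SVP in the gas phase, in electronic energy, above the minimum at the reactant end of the path.

How far has the bond change come at the transition state? Judged by how far the bond change has come at the transition state, 37% (under 40% early, over 60% late), the transition state is early; the per cent of the stretch says where it lies on the way, which is another measure.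

The new bond C3-N6 has a course of its own to ask about. At which place in the stretch does it stand at the midpoint of its change? C3-N6 is half changed at 49% of the stretch of the path in which the bonds change. Along the path the bonds change in one stage.

Back to C3 and N6, now near the close of the stretch. What length and bond order does C3-N6 have there? 98% of the way along the stretch of the path in which the bonds change, the electronic energy at B3LYP-D3(BJ)/def2-SVP in the gas phase lies 4.1 kcal/mol above the minimum at the reactant end of the path; C3-N6 measures 1.58 Å (bond order 0.94).

The point at 98% of that stretch is not the path's end: its energy stands 12.9 kcal/mol above the minimum at the product end of the path. For the step, the calculation gives a -8.8 kcal/mol reaction energy at B3LYP-D3(BJ)/def2-SVP in the gas phase, in electronic energy, between the minima at the two ends of the path. With the geometries unchanged, a better level, ωB97M-V/def2-TZVP, gives this step a reaction energy of -16.3 kcal/mol.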